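Bonds to sort out in `C[CH:4]1[CH2:7][C:6](=O)[CH2:1]1>>C[CH:4]=[CH2:1].O=[C:6]=[CH2:7]`: C4-C7, C6-C1, C4-C1 and C7-C6. Two carbon-carbon bonds break and two carbon-carbon single bonds become double bonds: this step and the other members of its class, steps that start from one molecule, taken from two public data sets and computed anew, share this pattern of bonds. In the steps of one class the same bonds change and the same ones share an atom; the members have at most 10 non-hydrogen atoms.

The starting molecule is a cyclobutanone with a methyl group, `C[CH:4]1[CH2:7][C:6](=O)[CH2:1]1`, a ring of four carbons. C6 is the carbonyl carbon: it carries the oxygen by a double bond and has C7 and C1 as its ring neighbours. C7 and C1 are methylene carbons with two hydrogens each, and both are also bonded to C4. C4 carries the methyl group and one hydrogen. All four ring bonds take part in this step. C4-C7 breaks and C6-C1 breaks, and these two bonds share no atom. C4-C1 rises to a double bond, and C7-C6 rises to a double bond. The one ring opens into two molecules, neither of which has a ring. Propene, `C[CH:4]=[CH2:1]`, has its new double bond between C4, which now bears the methyl group and one hydrogen, and C1, now a terminal methylene. Ketene, `O=[C:6]=[CH2:7]`, has its new double bond between C7, also a terminal methylene, and C6, which now bears two double bonds, one to C7 and one to oxygen.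

Both barriers count from the minimum at the reactant end of the path, at B3LYP-D3(BJ)/def2-SVP in the gas phase, with geometries and harmonic frequencies of that level; in this class one molecule passes through the saddle point. No vibration is ever at rest; what all of them keep at absolute zero is the zero-point energy, and its change enters the barrier. A correction of -2.1 kcal/mol leads from this step's barrier of 46.5 kcal/mol in electronic energy to 44.4 kcal/mol with zero-point energy. The class is counted over 63 steps: their median correction is -3.1 kcal/mol, and four in five of them fall between -4.4 kcal/mol and -2.0 kcal/mol; the step told here lies inside that range. With 3.1 kcal/mol taken off, the electronic barrier met the barrier with zero-point energy within 1.3 kcal/mol in at least four of five counted steps; the same serves for a further step of the class. For this step the median correction gives 43.4 kcal/mol, the computed barrier 44.4 kcal/mol: a gap of 1.0 kcal/mol, inside the margin.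

How often such an estimate holds was counted on some computed cases of the class; for further cases it may hold less often.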